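`CC(=O)O[C:4]1=[C:1](C)[CH2:3][O:2][C:9](=O)[CH2:5]1>>CC(=O)O[C:4]([C:1](C)=[CH2:3])=[CH2:5].O=[C:9]=[O:2]`

`C[C:1]1=[C:4](F)[CH2:5][C:9](=O)[O:2][CH2:3]1>>C[C:1]([C:4](F)=[CH2:5])=[CH2:3].O=[C:9]=[O:2]`

The two reactions shown share their class: either one, taken from left to right as drawn, is a retro-hetero-Diels-Alder loss of carbon dioxide from a 3,6-dihydro-2-pyranone to a diene.

The single change between the two structures is the group on C4: an acetoxy group in the acetoxy member, a fluorine atom in the fluoro member. Each left-hand side is one molecule, a six-membered ring that contains one oxygen atom, a carbonyl group and a carbon-carbon double bond. Each right-hand side is two molecules, carbon dioxide and an open-chain diene. In both reactions C5-C9 breaks and C3-O2 breaks. C5-C4 rises to a double bond, C1-C3 rises to a double bond and O2-C9 rises to a double bond, while C4-C1 drops to a single bond. C9 and O2 end up in the carbon dioxide; C5, C4, C1 and C3 form the chain of the diene, with C5 and C3 as its methylene ends. The changed group sits on C4 on both sides. On the left C4 is a ring atom of the double bond; on the right it is an inner carbon of the diene. C4 is itself an atom whose bonds change, and it stands next to C5, an atom of a broken bond.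

The four reaction energies are electronic energies, computed at B3LYP-D3(BJ)/def2-SVP; the same structures, those optimised in the gas phase, are used in both media; a reaction energy is, for both members, the difference between the separate, relaxed molecules of the two sides, left-hand side subtracted from right-hand side; reaction energies are ranked with their signs, the more negative being the lower, and not ranked at 1.0 kcal/mol or less apart.

Taken in the gas phase, the reaction energy is 4.3 kcal/mol in the acetoxy member's case and 1.7 kcal/mol in the fluoro member's; the difference comes to 2.6 kcal/mol, and the lower value belongs to the fluoro member.

The reaction energies in a conductor-like polarizable continuum model of acetonitrile are 6.7 kcal/mol (the acetoxy member) and 5.0 kcal/mol (the fluoro member): a difference of 1.7 kcal/mol, and the fluoro member lies lower.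

Run the fluoro member's reaction forwards and the acetoxy member's backwards, on paper: the energy of that exchange is the fluoro member's reaction energy less the acetoxy member's.

On going from the gas phase to the conductor-like model of acetonitrile the reaction energy of the acetoxy member shifts by +2.4 kcal/mol, the one of the fluoro member by +3.3 kcal/mol; the difference was -2.6 kcal/mol and becomes -1.7 kcal/mol: a change of 0.9 kcal/mol.

From 247 reactions of this class 300 pairs were formed and counted: the median sizes are 3.2 kcal/mol for the shift of a reaction energy and 0.5 kcal/mol for the change of a difference; in eight pairs out of ten the change stays at 1.0 kcal/mol or less; for the 215 pairs that can be ranked in the gas phase, the ranking in the conductor-like model of acetonitrile is the same in 198, reversed in 1 and too close to call in 16; this pair was itself counted.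

Looking ahead to the next pair of this class, the difference in the conductor-like model of acetonitrile can be put equal to the one in the gas phase, a rule that is off by 1.0 kcal/mol or less eight times out of ten; in 198 of the 215 ranked pairs the lower member stays the same; the 0.5 kcal/mol of a difference compares with 3.2 kcal/mol for a reaction energy on its own: at least double; the 1.0 kcal/mol reflects how the differences scatter, not how accurate the continuum model is.

In this pair the difference changes by 0.9 kcal/mol, within the rule's 1.0 kcal/mol; in the gas phase as in the conductor-like model of acetonitrile, the lower reaction energy belongs to the fluoro member.

How often such an estimate holds was counted on some computed cases of the class; for further cases it may hold less often.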